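One bond has to be made in `FC(F)(F)c1cccc([C:6]#[N+:3][CH-:1][C:9](C2CC2)=[O:2])c1>>FC(F)(F)c1cccc(-[c:6]2[o:2][c:9](C3CC3)[cH:1][n:3]2)c1`: C6-O2, and the drawing has none that breaks. As drawn, from left to right, this step is a ring closure of a C-acyl nitrile ylide to an oxazole. The remaining change lies in bonds that persist. C9-O2 drops to a single bond, C1-C9 gains double-bond character, and C6-N3, drawn as a triple bond in the reactant, ends as a ring bond of the product. The formal charges stand on neighbouring atoms: plus on N3, minus on C1. C6 bears the aryl ring with its trifluoromethyl group. O2 bears no substituent, and its neighbour C9 bears the cyclopropyl group. The product has a five-membered ring. Its members are O2, C6, N3, C1 and C9.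

Charges are IAO charges and bond orders are Wiberg bond orders in the IAO basis, at B3LYP-D3(BJ)/def2-SVP. Three questions are open: how far C6-O2 has come at the transition state, whether charge shifts on its two atoms on the way there, and how high the barrier is.

The optimised structures have C6-O2 measuring 2.51 Å at the transition state and C6-O2 measuring 1.37 Å at the product end of the path. C6-O2 has made 10% of its change in bond order at the transition state, with a C6-O2 bond order of 0.16. The three bonds that persist stand at a C1-C9 bond order of 1.21, a C6-N3 bond order of 2.21 and a C9-O2 bond order of 1.59. Where does this point lie between the two ends? The transition state is early.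

What of the charges on the atoms of the new bond? In the calculation, O2 has -0.51 e on O2 at the reactant end of the path and then -0.51 e on O2 at the transition state. Its partner has 0.16 e on C6 at the reactant end of the path and then 0.21 e on C6 at the transition state.

How high is the climb, and where does the step end? Energies are given in electronic energy at PBE0-D3(BJ)/def2-SVP//B3LYP-D3(BJ)/def2-SVP in the gas phase and a barrier is counted from the minimum at the reactant end of the path, unless something else is named. The calculation gives a barrier of 1.2 kcal/mol at PBE0-D3(BJ)/def2-SVP//B3LYP-D3(BJ)/def2-SVP in the gas phase, in electronic energy, above the minimum at the reactant end of the path. The step ends with a -44.9 kcal/mol reaction energy at PBE0-D3(BJ)/def2-SVP//B3LYP-D3(BJ)/def2-SVP in the gas phase, in electronic energy, between the minima at the two ends of the path.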